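`C=[C:3]1[O:7][C:2](=O)[C@:5]1(C)c1ccco1`

Which of the bonds C5-C3, C2-O7, C5-C2 and O7-C3 have to be broken or made in `C=[C:3]1[O:7][C:2](=O)[C@:5]1(C)c1ccco1>>C=[C:3]=[O:7].C[C:5](c1ccco1)=[C:2]=O`, and what barrier goes with that change?

As drawn, from left to right, this step is a [2+2] cycloreversion of a 4-alkylidene beta-lactone to two ketenes.

Two bonds break, C5-C3 and C2-O7, and the other two bonds you name stay in place and change their drawn order. To see how that works, walk around the reactant. Its ring has four members: C3, O7, C2 and C5, with C5 bonded back to C3. C3 bears an exocyclic methylene group through a carbon-carbon double bond and is bonded to the ring oxygen O7. C2 is the carbonyl carbon of the lactone: it bears a doubly bonded oxygen and is bonded to O7 on one side and to C5 on the other. C5 is the one stereocentre of the molecule and bears no hydrogen. Besides its bonds to C2 and C3, it carries a methyl group and a furan ring, attached through the furan carbon next to the furan oxygen.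

The two bonds that break lie opposite each other in the ring, so the ring comes apart into two fragments of two ring atoms each: C3 with O7, and C5 with C2. In the products, O7-C3 rises to a double bond, and C3 stands between its methylene group and O7 in the parent ketene. C5-C2 also rises to a double bond, and this gives the second ketene, in which C5 bears the methyl group and the furan ring and C2 bears its carbonyl oxygen.

The geometries come from B3LYP-D3(BJ)/def2-SVP; the barriers, electronic energies in the gas phase, count from the reactant at its lowest located minimum. The barrier of this step: 47.4 kcal/mol at B3LYP-D3(BJ)/def2-SVP; 43.3 kcal/mol at B3LYP-D3(BJ)/def2-TZVP; the move, -4.1 kcal/mol. Of its class 55 steps are computed alike: for them that move has a median of -4.1 kcal/mol, and eight of ten lie between -4.4 kcal/mol and -3.4 kcal/mol: this step lies inside that span. For a next step of this class computed alike: add the class's median to the barrier at B3LYP-D3(BJ)/def2-SVP and allow for 0.7 kcal/mol: in eight of ten or more of these steps the sum lay that near the barrier at B3LYP-D3(BJ)/def2-TZVP. For this step too the sum came within the allowance: 43.3 kcal/mol, 0.0 kcal/mol from its barrier at B3LYP-D3(BJ)/def2-TZVP; with nothing added the two barriers lie 4.1 kcal/mol apart; this step is one of the 55 steps counted.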